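`CO[C:1]1=[C:6](OC)[C@H:3](c2ccoc2)[C:9]1=O`

A: Start with the drawing. The four-membered ring holds C1, C6, C3 and C9. C9 is the carbonyl carbon, joined in the ring to C1 and C3. C1 and C6 are doubly bonded to each other, and each bears a methoxy group. C3 bears one hydrogen and a furyl ring, and it stands between C6 and the carbonyl carbon.

B: So neither methoxy group sits on C3, and the carbonyl carbon sits right next to it. What does the arrow do to this ring?

A: The reaction as drawn is `CO[C:1]1=[C:6](OC)[C@H:3](c2ccoc2)[C:9]1=O>>CO[C:1](/[C:6](OC)=[CH:3]\c1ccoc1)=[C:9]=O`.

B: Read it off for me, bond by bond.

A: C9-C3 breaks, so the ring of four atoms is gone. C9-C1 rises to a double bond, which leaves C9 with double bonds to C1 and to its oxygen. C6-C3 rises to a double bond as well, and C1-C6 drops to a single bond. The methoxy groups stay on C1 and C6, the hydrogen and the furyl ring stay on C3, and no bond of the furyl ring is among those that change. The step drawn here, read from left to right, is an electrocyclic ring opening of a cyclobutenone to a vinylketene.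

B: What would someone holding only these structures have said about the height of the climb and the course of the path?

A: The forecaster reasoned that methoxy groups away from the breaking carbon would bring no strong acceleration. The forecaster thought, probably mistakenly, that the methoxy group on C1 would somewhat favour the forming ketene; an alkoxy group directly on a ketene usually destabilizes it. The forecaster thought that the furyl ring would be the important group, since it could delocalize what develops at C3 as C9-C3 stretched. The carbonyl at C9 was thought to assist by accepting electron density into the nascent ketene. The forecaster expected a barrier below that of a bare cyclobutenone. The forecaster assumed that the two ends of the path would lie close in energy, and it concluded that the transition state should be central. The forecaster pictured one continuous motion in one stage through a single saddle.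

B: Then let us walk the path. What are the terms for the numbers?

A: What follows is electronic energy at B3LYP-D3(BJ)/def2-SVP in the gas phase wherever nothing else is named, with each barrier counted from the minimum at the reactant end of the path. By bond order is meant the Wiberg bond order in the IAO basis. The bond to watch is C9-C3. 1% into the stretch of the path in which the bonds change, the electronic energy at B3LYP-D3(BJ)/def2-SVP in the gas phase stands at 11.5 kcal/mol above the minimum at the reactant end of the path; C9-C3 is 1.62 Å long (bond order 0.83).

B: Where along that stretch does the transition state come?

A: The transition state comes at 55% of the stretch of the path in which the bonds change.

B: And the breaking bond: at what point is its change halfway?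

A: C9-C3 reaches half of its change at 42% of that stretch. As to the place of the saddle, the blind forecast that the transition state would be central does not hold: judged by how far the bond changes have come, the transition state is late.

B: How high is that saddle above the start?

A: The climb comes out as a 25.9 kcal/mol barrier in electronic energy above the minimum at the reactant end of the path at B3LYP-D3(BJ)/def2-SVP in the gas phase. Beside it stands a 30.8 kcal/mol barrier in electronic energy above the minimum at the reactant end of the path at ωB97M-V/def2-TZVP//B3LYP-D3(BJ)/def2-SVP in the gas phase. The blind forecast of 27.0 kcal/mol for the barrier in electronic energy above the minimum at the reactant end of the path at B3LYP-D3(BJ)/def2-SVP in the gas phase came out 1.1 kcal/mol too high, which counts as a hit.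

B: And the way the bonds move along the path, as one motion or in parts?

A: The blind forecast that the path would run in one stage holds: along the path the bonds change in one stage.

B: What remains to look at beyond the saddle?

A: Stay with C9-C3 on the other side of the saddle. 97% into the stretch of the path in which the bonds change, the electronic energy at B3LYP-D3(BJ)/def2-SVP in the gas phase stands at 20.5 kcal/mol above the minimum at the reactant end of the path; C9-C3 is 2.70 Å long (bond order 0.09). The point at 97% of that stretch is not the path's end: its energy stands 5.1 kcal/mol above the minimum at the product end of the path. The step carries a 15.4 kcal/mol reaction energy in electronic energy between the minima at the two ends of the path at B3LYP-D3(BJ)/def2-SVP in the gas phase. At this level the step is more uphill than the forecaster assumed in placing the two ends close in energy.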